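`[Cl:5][C:7][Cl:9].CCC(=O)[C:4]#[C:3]CC`

Groups first. C7 carries two chlorine atoms, Cl5 and Cl9, and it has no other neighbour. C3 carries an ethyl group. C4 carries the ketone, with the carbonyl carbon bonded straight to C4. The far side of the ketone carries a second ethyl group. C3 and C4 are joined by a triple bond, so the two ends of that triple bond differ. I write the step down: `[Cl:5][C:7][Cl:9].CCC(=O)[C:4]#[C:3]CC>>CCC(=O)[C:4]1=[C:3](CC)[C@@:7]1([Cl:5])[Cl:9]`. As drawn, from left to right, this step is an addition of a singlet carbene to an alkyne (a cyclopropene forms). Two bonds must form, C7-C3 and C7-C4. The product as drawn holds a three-membered ring. Its drawing has a double bond between C3 and C4.

What would one expect from these structures? The forecaster pictured C7 as an electrophilic carbon seeking pi density. The forecaster mistakenly reasoned that the ketone would lower the pi density at C4, whereas a conjugated ketone lowers it mainly at the far carbon, here C3. It reasoned that the ethyl group would give a little density to C3. The forecaster concluded that C7-C3 would change before C7-C4. The forecaster argued that two new sigma bonds for one pi bond would release a great deal of energy. That release should put the transition state early. The forecaster thought an alkyne would be a poorer donor than an alkene, and the ketone should deplete the pi system further. Both should raise the barrier. It expected one stage for the whole path.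

Now I go to the calculation. Before any energy I fix my terms: barriers are counted from the complex of the two partners; unless something else is named they are given in electronic energy, in the gas phase, at B3LYP-D3(BJ)/def2-SVP. Charges are IAO charges and bond orders are Wiberg bond orders in the IAO basis. I keep my eye on C7. Where does the transition state lie? The transition state comes at 22% of the stretch of the path in which the bonds change. I look at C7-C3 and C7-C4, and I note that at 22% of the stretch of the path in which the bonds change the electronic energy at B3LYP-D3(BJ)/def2-SVP in the gas phase is 1.8 kcal/mol above the complex of the two partners, with C7-C3 at 2.25 Å (bond order 0.23), C7-C4 at 2.61 Å (0.19). For the position of this saddle point, the blind forecast that the transition state would be early holds: the two forming bonds have made 18% of their change in bond order at the transition state, on average: by that measure (under 40% early, over 60% late) it is early; where it lies on the way, in per cent of the stretch, is another measure. The blind forecast that C7-C3 would change before C7-C4 along the path has the numbers leaning in its favour: they put C7-C3 ahead, though not by enough on every measure for a firm call.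

Now the height of the climb. My first figure is a barrier of 4.4 kcal/mol in electronic energy above the complex of the two partners at ωB97M-V/def2-TZVP//B3LYP-D3(BJ)/def2-SVP in the gas phase. The figure for the path itself is a barrier of 1.8 kcal/mol in electronic energy above the complex of the two partners at B3LYP-D3(BJ)/def2-SVP in the gas phase. The blind forecast of 11.0 kcal/mol for the barrier in electronic energy above the complex of the two partners at B3LYP-D3(BJ)/def2-SVP in the gas phase lies 9.2 kcal/mol over the calculated value.

I follow C7 onward. Then I come to C7-C3 and C7-C4 once more, and I note that at 74% of the stretch of the path in which the bonds change the electronic energy at B3LYP-D3(BJ)/def2-SVP in the gas phase is 28.5 kcal/mol below the complex of the two partners, with C7-C3 at 1.48 Å (bond order 1.02), C7-C4 at 2.02 Å (0.63). At 74% of that stretch the path is not yet at its end: the energy there lies 37.7 kcal/mol above the minimum at the product end of the path. Over the whole path I get a reaction energy in electronic energy between the minima at the two ends of the path at B3LYP-D3(BJ)/def2-SVP in the gas phase that comes to -66.2 kcal/mol. The blind forecast that the path would run in one stage holds: the path runs in one stage.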